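`c1(c(cc2c(nc([C@]3(c4ccc(-c5cc(ccc5)C#N)cc4)CC34C[CH2:5][N:3]([CH2:6]C4)[C:7](=[O:1])[N:2](CC)[CH2:4]C)[nH]2)c1)C(F)(F)F)F`

The bond to watch is C7-N3, which joins the carbonyl carbon to the ring nitrogen of this molecule: `c1(c(cc2c(nc([C@]3(c4ccc(-c5cc(ccc5)C#N)cc4)CC34C[CH2:5][N:3]([CH2:6]C4)[C:7](=[O:1])[N:2](CC)[CH2:4]C)[nH]2)c1)C(F)(F)F)F`

What happens here is a turn about the carbon-nitrogen bond in a urea.

C7 holds O1 and two nitrogens. On one side is N2, the nitrogen of a diethylamino group, with C4 as one of its methylene carbons. On the other is N3, part of a piperidine ring, whose neighbours C5 and C6 are the ring's methylene carbons attached to it. These two carbons are the markers for following the turn. Across the ring from N3, a spiro carbon is shared with a cyclopropane. One cyclopropane carbon carries both substituents: a phenyl ring bearing a second phenyl ring with a nitrile, and a benzimidazole with a fluorine and a trifluoromethyl group on its benzene ring.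

A neural network potential named OrbMol v2 produced both geometries and energies.

The drawing gives the connections and leaves the shape open, so here are my questions. Which ring carbon sits on the side of O1 at each end, and where do both go in between? How far do the torsions travel? Does C7-N3 stretch at the top? Does N3 keep its shape, and does the carbonyl respond? Does the diethylamino end stay still? What does the passage cost?

The side of O1 is held by C5 in the first minimum and by C6 in the second minimum. At the transition state C5 and C6 straddle the carbonyl plane and lean toward O1. The torsion O1-C7-N3-C6 reads 57° at the saddle, against about 130° in the first minimum and about 5° in the second minimum. At the saddle point the dihedral angle O1-C7-N3-C5 comes to -70°; it is about -10° in the first minimum and about -135° in the second minimum. C7-N3 stands at 1.43 Å at the transition state, against 1.39 Å in the first minimum and 1.39 Å in the second minimum. In the first minimum the sum of the three bond angles at N3 is 348°, at the saddle point about 335°, in the second minimum 348°. C7-O1 is 1.22 Å at all three points. A turn about N2-C7 comes with the motion. In the first minimum the tilt about N2-C7, counted from flat, is about 40°, at the transition state about 5°, in the second minimum about 45°.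

The potential mimics ωB97M-V with def2-TZVPD.

Now for the energies.

Barriers start from the first minimum, as gas-phase electronic energy, except where stated.

The turn has to clear a barrier of 5.5 kcal/mol in electronic energy.

The path was traced from a single starting conformer.

The second minimum sits 1.1 kcal/mol above the first in electronic energy. That leaves 4.4 kcal/mol in electronic energy for the reverse step. The same climb carries a free energy barrier of 5.8 kcal/mol at 298 K (low modes after Grimme). In free energy at 298 K, the end minus the start is 1.6 kcal/mol.

Just one of the two ways over the top was computed.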